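What sits where in `C[N:8]1[C:9](=O)[CH2:7][C@H:6]1CC#N`: N8 carries a methyl group, C9 carries the carbonyl oxygen, C7 is a plain methylene with its two hydrogens, and C6 carries one hydrogen and a cyanomethyl group. That group is a methylene carbon bonded to C6 and to a cyano group, and the cyano group therefore stands one carbon away from C6, on no reacting atom itself. The drawn molecule has one ring, of four atoms. Going round it: N8, C9, C7, C6, and back to N8. N8 has three bonds to carbon: to C9, to C6 and to the methyl group. C9 and N8 carry no hydrogen. C6 is the one stereocentre, drawn with a defined configuration.

The whole step as drawn: `C[N:8]1[C:9](=O)[CH2:7][C@H:6]1CC#N>>C[N:8]=[C:9]=O.N#CC[CH:6]=[CH2:7]`.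

As drawn, from left to right, this step is a [2+2] cycloreversion of a beta-lactam to an alkene and an isocyanate.

Reading the labels across the arrow, C7-C9 breaks and C6-N8 breaks. These two ring bonds share no atom. The ring falls into two fragments, and each fragment keeps one of the other two ring bonds. N8-C9 rises to a double bond. C7-C6 rises to a double bond. No new bond joins atoms that were apart, and the list of changes is four bonds long: two broken, two gaining double-bond character. One molecule goes in and two come out, all neutral, with no formal charge drawn on either side.

The fragment with N8 and C9 is `C[N:8]=[C:9]=O`, the isocyanate. The methyl group is still on N8, and C9 still has its oxygen, now with a double bond on each side of C9 and no other substituent. The fragment with C6 and C7 is `N#CC[CH:6]=[CH2:7]`, the alkene. C7 is a terminal methylene, still with its two hydrogens. C6 keeps its hydrogen and the cyanomethyl group, and as an alkene carbon it is no longer a stereocentre. The cyano group and its methylene carbon come through the step as drawn, with no change in their bonds.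

Energies are electronic, at B3LYP-D3(BJ)/def2-SVP in the gas phase, counted from the minimum at the reactant end of the path; how far a bond has come means the share made of its change in Wiberg bond order between the path's two ends.

The step has a barrier of 57.1 kcal/mol and a reaction energy of +11.9 kcal/mol.

The saddle point has C7-C9 at 1.95 Å (bond order 0.41) and C6-N8 at 2.19 Å (bond order 0.22).

66%: so far, on the mean, the two breaking bonds have come at the saddle point; over 34 steps of the class, computed alike, the median is 66%, and the middle eight tenths run from 55% to 66%: this step lies at the upper edge of that span.

Cut in two at their median reaction energy, +13.8 kcal/mol, these steps part so: the less uphill half has its saddle points at a median of 62%, the other half at 66%: in this class the two halves do not part clearly; this step is of the less uphill half.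

Beside two other classes computed alike, from the most downhill on, each with its median reaction energy and the median of how far the bonds have come at its saddle points: a 1,3-dipolar cycloaddition of an azomethine ylide to an alkene, 258 steps: -43.0 kcal/mol, 27%; a 1,3-dipolar cycloaddition of an azide to an alkene, 434 steps: -21.0 kcal/mol, 35%; this step's class, 34 steps: +13.8 kcal/mol, 66%.

Over the steps of this step's class the bond in C7-C9's place is the further along at the saddle point in 0 of every 100, the one in C6-N8's place in 94; in 6 the two are level or no call can be made; in this step C6-N8 is the further along.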